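On seeing `CC[N+:7](=[CH2:6])[O-:2].CN(C)C(=O)C[C:4]#[CH:3]>>CC[N:7]1[CH2:6][C:4](CC(=O)N(C)C)=[CH:3][O:2]1`, the forecaster reasoned that the amide carbonyl sat one methylene away from C4 and so could not activate the alkyne by conjugation. The step drawn here, read from left to right, is a 1,3-dipolar cycloaddition of a nitrone to an alkyne. Partner A is `[CH2:6]=[N+:7]([O-:2])CC`, which bears O2, C6 and N7, and partner B is `[CH:3]#[C:4]CC(=O)N(C)C`, which bears C3 and C4. In partner A, C6 is a methylene end on N7, and N7 also carries the ethyl group and O2. In partner B, C3 is the terminal alkyne carbon, and C4 bears the methylene that leads to the dimethylamide group. Two bonds form, C6-C4 and O2-C3, and the drawn product has a five-membered ring of N7, C6, C4, C3 and O2. C6-N7 drops to a single bond, and C4-C3 is drawn as a double bond in the product.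

The forecaster judged the amide group a mildly electron-withdrawing substituent. Neither partner looked strongly polarized to the forecaster, and it expected an ordinary frontier-orbital match. The forecaster inferred the height of the barrier above the complex from that ordinary match. As for the forming bonds, the forecaster mistook C6 for the nucleophilic end, which in a nitrone is the oxygen. It reasoned, also mistakenly, that attack at C4 would place the more stabilized vinyl radical-like character beside the substituent, whereas such attack would leave any radical character on the unsubstituted terminal carbon, C3. The forecaster expected C6-C4 to be the shorter of the two contacts at the saddle point, with O2-C3 trailing it. The forecaster pictured both forming bonds as still long. The forecaster concluded from these distances that the transition state would be central.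

The calculation now takes over, and the first matter is the height of the climb. The setting, unless another is named: free energy (low modes after Grimme, 1 M), M06-2X/def2-TZVP//B3LYP-D3(BJ)/def2-SVP, the gas phase, with a barrier measured from the complex of the two partners. Keeping the structures of the saddle point and of the minima on both sides as B3LYP-D3(BJ)/def2-SVP gave them, the barrier in free energy (low modes after Grimme, 1 M) above the complex of the two partners in the gas phase is 19.2 kcal/mol at B3LYP-D3(BJ)/def2-SVP, 20.6 kcal/mol at M06-2X/6-31G(d), 16.9 kcal/mol at PBE0-D3(BJ)/def2-SVP, 22.6 kcal/mol at ωB97M-V/def2-TZVP and 23.8 kcal/mol at M06-2X/def2-TZVP. The blind forecast of 22.0 kcal/mol for the barrier in free energy (low modes after Grimme, 1 M) above the complex of the two partners at M06-2X/def2-TZVP//B3LYP-D3(BJ)/def2-SVP in the gas phase proved 1.8 kcal/mol too low, which counts as a hit.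

The frontier orbitals of the two molecules come next. Partner A has the HOMO of partner A at -6.1 eV at B3LYP-D3(BJ)/def2-SVP and the LUMO of partner A at -0.7 eV at B3LYP-D3(BJ)/def2-SVP. Partner B has the HOMO of partner B at -6.7 eV at B3LYP-D3(BJ)/def2-SVP and the LUMO of partner B at 0.3 eV at B3LYP-D3(BJ)/def2-SVP. The gap from the HOMO of partner A to the LUMO of partner B at B3LYP-D3(BJ)/def2-SVP, 6.5 eV, is larger than the gap from the HOMO of partner B to the LUMO of partner A at B3LYP-D3(BJ)/def2-SVP, 6.0 eV. Across the step, the calculation reports a -33.8 kcal/mol reaction energy at M06-2X/def2-TZVP//B3LYP-D3(BJ)/def2-SVP in the gas phase, in free energy (low modes after Grimme, 1 M), between the minima at the two ends of the path, and the path has a single stage.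

The saddle point itself carries a single imaginary frequency of 431i cm-1. Its geometry opens with the carbon-carbon contact, where the optimised structure has a C6-C4 distance of 2.18 Å at the transition state. The forecast of 2.20 Å for C6-C4 proved 0.02 Å too long, which counts as a hit. The carbon-oxygen contact in the same structure comes to an O2-C3 distance of 2.07 Å. The forecast of 2.35 Å for O2-C3 proved 0.28 Å too long. In the finished ring the computed values are a C6-C4 distance of 1.51 Å at the product end of the path and an O2-C3 distance of 1.36 Å.

How far have the bonds come at the saddle point? By bond order is meant the Wiberg bond order in the IAO basis, by charge the IAO charge, at B3LYP-D3(BJ)/def2-SVP. The structure shows a C6-C4 bond order of 0.35 at the transition state and an O2-C3 bond order of 0.35. Among the bonds already present in the partners, it has a C6-N7 bond order of 1.39, a C4-C3 bond order of 2.46 and an N7-O2 bond order of 1.22. At the transition state, C6-C4 and O2-C3 are about equally far along, with a synchronicity of 0.95 at the transition state. Charge moves between the molecules as well: partner A has given up 0.05 e of charge at the transition state, and partner B has taken up 0.05 e of charge at the transition state. C6-C4 has covered 35% of the way to its product bond order at the transition state, and O2-C3 has covered 32% of the way to its product bond order. The two forming bonds have made 34% of their change in bond order on average. On the position of the saddle point along the path, the blind forecast that the transition state would be central does not hold: this is an early transition state.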